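`Clc1ccc([N:6]=[N+:5]=[N-:4])cc1.C[C:1]#[C:2]c1cccnc1`

Two bonds have to be made, N6-C1 and N4-C2, and no bond is drawn as breaking in the reaction `Clc1ccc([N:6]=[N+:5]=[N-:4])cc1.C[C:1]#[C:2]c1cccnc1>>C[c:1]1[n:6](-c2ccc(Cl)cc2)[n:5][n:4][c:2]1-c1cccnc1`. As drawn, from left to right, this step is a 1,3-dipolar cycloaddition of an azide to an alkyne. The azide `[N-:4]=[N+:5]=[N:6]c1ccc(Cl)cc1` is a chain of three nitrogens on a chlorophenyl ring: N6 is the nitrogen bonded to that ring, N5 is the central nitrogen, and N4 is the terminal nitrogen. The chlorine stands para to the azide group on the ring. The alkyne `C[C:1]#[C:2]c1cccnc1` has a triple bond, C1-C2, with a methyl group on C1 and a pyridine ring on C2, joined through the ring carbon meta to the ring nitrogen. The drawing pairs the ends of the two molecules: N6, which bears the aryl group, goes to C1, which bears the methyl group, and N4, the terminal nitrogen, goes to C2, which bears the pyridine ring. In the product `C[c:1]1[n:6](-c2ccc(Cl)cc2)[n:5][n:4][c:2]1-c1cccnc1`, N6, N5, N4, C2 and C1 make up the new ring, and N6-N5, N5-N4 and C1-C2 stay in it as ring bonds. The product ring has five members, three of them nitrogen and two carbon, and it carries the chlorophenyl group on one nitrogen and the methyl group and the pyridine ring on its two carbons.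

The new contacts to watch along the path are N6-C1 and N4-C2. What follows is electronic energy at B3LYP-D3(BJ)/def2-SVP in the gas phase, with each barrier counted from the complex of the two partners, wherever nothing else is named. Charges are IAO charges and bond orders are Wiberg bond orders in the IAO basis. The path runs in one stage. For N6 and C1, and for N4 and C2, at 4% of the stretch of the path in which the bonds change, the electronic energy at B3LYP-D3(BJ)/def2-SVP in the gas phase is 21.4 kcal/mol above the complex of the two partners, with N6-C1 at 2.50 Å (bond order 0.07), N4-C2 at 2.47 Å (0.08). How high is the barrier? The calculation gives a barrier of 26.3 kcal/mol at B3LYP-D3(BJ)/def2-SVP in the gas phase, in electronic energy, above the complex of the two partners. Beside it stands a barrier of 29.2 kcal/mol at ωB97M-V/def2-TZVP//B3LYP-D3(BJ)/def2-SVP in the gas phase, in electronic energy, above the complex of the two partners. Where does the transition state lie? 29% of the stretch of the path in which the bonds change lies before the transition state. And how far have the bond changes come there? Judged by how far the bond changes have come at the transition state, 21% on average (under 40% early, over 60% late), the transition state is early; the per cent of the stretch says where it lies on the way, which is another measure. Next, at N6-C1 and N4-C2, at 50% of the stretch of the path in which the bonds change, the electronic energy at B3LYP-D3(BJ)/def2-SVP in the gas phase is 19.9 kcal/mol above the complex of the two partners, with N6-C1 at 2.06 Å (bond order 0.49), N4-C2 at 1.87 Å (0.63). The point at 50% of that stretch is not the path's end: its energy stands 77.9 kcal/mol above the minimum at the product end of the path. The step has a -58.0 kcal/mol reaction energy at B3LYP-D3(BJ)/def2-SVP in the gas phase, in electronic energy, between the minima at the two ends of the path.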